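`C/[N+:5]([CH2-:3])=[CH:6]/C.CS[C:4]#[C:2]C`

The ring of atoms in which the bonds change has five members, C3, N5, C6, C2 and C4, laid out in `C/[N+:5]([CH2-:3])=[CH:6]/C.CS[C:4]#[C:2]C>>CS[C:4]1=[C:2](C)[C@H:6](C)[N:5](C)[CH2:3]1`. Three of them belong to the azomethine ylide. N5 stands in the middle of that molecule: it carries a positive charge and a methyl group, and it is joined to both C3 and C6. C3 is a methylene end with a negative charge. C6 is tied to N5 by a double bond and bears one hydrogen and a methyl group, drawn trans to the methyl group on N5. The other two ring atoms are the carbons of an alkyne: C4 carries a methylthio group and C2 carries a methyl group. When the two molecules meet, two bonds form: C6-C2 joins one end of the ylide to the methyl-bearing alkyne carbon, and C3-C4 joins the methylene end to the sulfur-bearing one. C6-N5 drops to a single bond, and the triple bond C2-C4 becomes a double bond. What is new in the product is a five-membered ring with one nitrogen, its double bond between C2 and C4, and an uncharged N5.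

The numbers of 33 reactions of our own computing, each, as drawn, a 1,3-dipolar cycloaddition of an azomethine ylide to an alkyne, stand together on a card (a summary in numbers, counted over reactions of one class) of this reaction's class; these reactions all pair an azomethine ylide with ethyne or a disubstituted alkyne; of each the card counts the path that takes the dipole in the form with the group on its substituted carbon end trans to its N-methyl group. Electronic energies throughout, at ωB97M-V/def2-TZVP//B3LYP-D3(BJ)/def2-SVP in the gas phase; barriers are measured from the separated molecules. The card's barriers: median 1.2 kcal/mol; eight in ten from -4.0 kcal/mol to 3.3 kcal/mol; where a barrier bears a minus sign the saddle point lies below the separated molecules. Estimating each member by the median of all the others gives a mean absolute error of 2.0 kcal/mol, and 58% of the members come out within two kcal/mol. The estimate for this reaction is 1.2 kcal/mol: the median of the members beside it. Computed, this reaction's barrier comes to 0.2 kcal/mol. Of the card's barriers eight in ten fill a range, and this one lies inside it. At 1.0 kcal/mol too high, the estimate's miss is smaller than the card's mean error of 2.0 kcal/mol. For the two forming bonds the card keeps two counts: one of the shorter and one of the longer in each reaction; at the saddle point, for the shorter forming bond (C6-C2 here) eight of ten of the card's reactions have 2.28 Å to 2.46 Å, the card estimates 2.37 Å, and the calculation gives 2.43 Å; for the longer forming bond (C3-C4 here) eight of ten of the card's reactions have 2.49 Å to 2.73 Å, the card estimates 2.56 Å, and the calculation gives 2.56 Å.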